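Question: how does the step `O=[C:1]1[CH:6]=[C:8](c2ccccc2)[C@@H:4]1C(F)(F)F>>O=[C:1]=[CH:6]/[C:8](c1ccccc1)=[CH:4]\C(F)(F)F` run, how high is its barrier, and where on the path does its transition state lie?

Answer. Start with the groups around the reacting atoms. C1 carries the oxygen of the carbonyl group and is bonded to C6 and to C4. C4 carries a hydrogen and the trifluoromethyl group, and it is drawn as a stereocentre. C8, the neighbour of C4, carries the phenyl group. C6, the neighbour of C1, carries a hydrogen and is doubly bonded to C8. The reactant holds a four-membered ring beside its phenyl ring.

Reading across the arrow, one molecule goes to one molecule, and the atoms stay the same. C1-C4 breaks, the single bond that closes the ring. C1-C6 rises to a double bond. C8-C4 rises to a double bond. C6-C8 drops to a single bond. On the right of the arrow, C1 carries two double bonds, one to the oxygen and one to C6, and the open chain holds the phenyl group on C8 and the trifluoromethyl group on C4.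

As drawn, from left to right, this step is an electrocyclic ring opening of a cyclobutenone to a vinylketene.

What should such a step look like from these structures alone? The forecaster reasoned that no atom changes partner. It concluded that the path should hold no intermediate and no second phase, with one smooth stage through one transition state. The forecaster judged that the phenyl group on C8 and the trifluoromethyl group on C4, which it mistook for outward-turning (as drawn, the group turns inward and ends cis to C6), would roughly cancel in their effect on the barrier. The forecaster assumed that the reaction would be moderately downhill. It reasoned that the ring bond would have to stretch while the end groups rotate before the new conjugated system could be established. The forecaster concluded that the transition state should lie midway between the two ends and be central.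

Now the path, walked from the reactant end. What follows is electronic energy at B3LYP-D3(BJ)/def2-SVP in the gas phase wherever nothing else is named, with each barrier counted from the minimum at the reactant end of the path. Bond orders are Wiberg bond orders in the IAO basis. The bond to watch is C1-C4, the ring bond between the carbonyl carbon and the carbon with the trifluoromethyl group. Where along the stretch of changing bonds does this ring bond reach the middle of its change? C1-C4 is half changed at 51% of the stretch of the path in which the bonds change. And where is the saddle point of the energy? The transition state lies at 63% of that stretch. How long is the ring bond at the top of the climb, and how much of it remains? 63% into the stretch of the path in which the bonds change, the electronic energy at B3LYP-D3(BJ)/def2-SVP in the gas phase stands at 25.3 kcal/mol above the minimum at the reactant end of the path; C1-C4 is 2.21 Å long (bond order 0.34).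

For the position of the saddle point, the blind forecast that the transition state would be central does not hold: judged by how far the bond changes have come, the transition state is late. In the calculation, the climb comes out as a barrier in electronic energy above the minimum at the reactant end of the path at B3LYP-D3(BJ)/def2-SVP in the gas phase that comes to 25.3 kcal/mol. Right beside it stands a barrier in electronic energy above the minimum at the reactant end of the path at ωB97M-V/def2-TZVP//B3LYP-D3(BJ)/def2-SVP in the gas phase that comes to 27.1 kcal/mol. On its height, the blind forecast of 28.0 kcal/mol for the barrier in electronic energy above the minimum at the reactant end of the path at B3LYP-D3(BJ)/def2-SVP in the gas phase came out 2.7 kcal/mol too high. The blind forecast that the path would run in one stage holds: the path runs in one stage.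

What is left of the ring bond at the far edge of the stretch of changing bonds? 100% into the stretch of the path in which the bonds change, the electronic energy at B3LYP-D3(BJ)/def2-SVP in the gas phase stands at 19.1 kcal/mol above the minimum at the reactant end of the path; C1-C4 is 2.57 Å long (bond order 0.10). At 100% of that stretch the path is not yet at its end: the energy there lies 16.1 kcal/mol above the minimum at the product end of the path. The step has a reaction energy of 3.0 kcal/mol in electronic energy between the minima at the two ends of the path at B3LYP-D3(BJ)/def2-SVP in the gas phase.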